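What can be said about the barrier of a rearrangement before anything is computed for the molecule itself? The drawings come first. The reactant `O=C([CH:9]=[O:4])[CH:7]([C:6](=O)O)[NH2:2]` carries an amino nitrogen N2 and a carboxylic acid carbon C6 on the same carbon, C7. A ketone carbon links C7 to the aldehyde carbon C9, whose oxygen is O4. In the product `[H]/[N:2]=[CH:7]/C(=O)[CH:9]([OH:4])[C:6](=O)O` the acid group stands on C9, O4 bears the former H2, and N2 is joined to C7 by a double bond. Four bonds must therefore be made or unmade. C6-C9 forms and C7-C6 breaks, which moves the acid group from one carbon to the other. O4-H2 forms and N2-H2 breaks, which moves the hydrogen from nitrogen to oxygen. C7-N2 rises to a double bond, and C9-O4 drops to a single bond. The reacting atoms form a ring of six atoms at the transition state. Which other reactions can serve as a yardstick for such an event?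

What makes these reactions one class: C6-C9 and O4-H2 form, C7-C6 and N2-H2 break, and C7-N2 and C9-O4 change their bond order; one reactant molecule; the RGD1 data set, computed anew at B3LYP-D3(BJ)/def2-SVP. Nothing else is shared by rule. The numbers of the class are counted over 47 of the reactions of this class from the RGD1 data set that we have computed anew, each with a path of our own that joins its two ends.

The geometry of the saddle point is the first thing to ask of this collection. How far apart do the reacting atoms stand where the energy peaks? For the breaking carbon-carbon bond the count yields a median C7-C6 length of 2.38 Å at the transition states of the class, and for the new bond to hydrogen a median O4-H2 length of 1.57 Å. The forming carbon-carbon bond has a 10th-percentile C6-C9 length of 1.75 Å. From such numbers a length can be proposed for the present molecule, and the optimised saddle point then tells how good the proposal was. For the migrating acid carbon, the class card's estimate of 2.38 Å for C7-C6 at the transition state, made without this reaction, came out 0.24 Å too short, and the class card's estimate of 1.97 Å for C6-C9 at the transition state, made without this reaction, came out 0.18 Å too short. For the hydrogen, the class card's estimate of 1.57 Å for O4-H2 at the transition state, made without this reaction, came out 0.01 Å too short, and the class card's estimate of 1.08 Å for N2-H2 at the transition state, made without this reaction, came out 0.01 Å too long. The optimised structure itself has 2.15 Å for C6-C9 and 1.58 Å for O4-H2 and 2.62 Å for C7-C6 and 1.07 Å for N2-H2 at the transition state.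

How do these distances translate into progress of the four bonds? Here by bond order is meant the Wiberg bond order in the IAO basis, at B3LYP-D3(BJ)/def2-SVP. On that scale, at the transition state, C6-C9 is less advanced than C7-C6, and at the transition state, C7-C6 is further along than N2-H2. Within the hydrogen transfer, at the transition state, N2-H2 and O4-H2 are about equally far along. Along the path as a whole, the saddle point is central.

Only now do the energies enter. Throughout what comes next, energies are given in electronic energy at ωB97M-V/def2-TZVP//B3LYP-D3(BJ)/def2-SVP in the gas phase, unless something else is named, and a barrier is counted from the minimum at the reactant end of the path. The anchor is a median barrier of the class of 69.4 kcal/mol in electronic energy above the minimum at the reactant end of the path. The upper end of the spread is marked by a 90th-percentile barrier of the class of 89.9 kcal/mol. How much trust does a median of this sort deserve as a forecast? A test within the collection yields a mean absolute error of 12.1 kcal/mol for the card's own estimate of the barrier in electronic energy (the median of the other members), each member left out in turn. Applied to the present molecule, the class card's estimate of 69.5 kcal/mol for the barrier in electronic energy above the minimum at the reactant end of the path at ωB97M-V/def2-TZVP//B3LYP-D3(BJ)/def2-SVP in the gas phase, made without this reaction, came out 14.0 kcal/mol too high. The energy balance can be set beside its counterpart too: the collection has a median reaction energy of the class of 20.3 kcal/mol in electronic energy, while the path of this molecule ends with a reaction energy of 3.8 kcal/mol in electronic energy between the minima at the two ends of the path at ωB97M-V/def2-TZVP//B3LYP-D3(BJ)/def2-SVP in the gas phase. For the climb itself, the calculation on this molecule finds a barrier of 55.5 kcal/mol in electronic energy above the minimum at the reactant end of the path at ωB97M-V/def2-TZVP//B3LYP-D3(BJ)/def2-SVP in the gas phase.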